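How high is the barrier for this step? An exam answer begins with the drawing, which gives the starting complex and its product: `[Pd+:6](<-[P:3](C(C)(C)C)(c1c(-c2ccccc2)cccc1)C(C)(C)C)(<-[OH:4][B-:5]1(OCCO1)[c:2]1ccc(F)cc1)[c:1]1c(O)nn2c(cc(nc21)C)C>>[Pd:6](<-[P:3](c1ccccc1-c1ccccc1)(C(C)(C)C)C(C)(C)C)([c:1]1c2n(c(cc(n2)C)C)nc1O)(<-[OH:4][B:5]1OCCO1)[c:2]1ccc(F)cc1`. Both geometries and energies were taken from the neural network potential OrbMol v2. Start with palladium, which carries a positive charge in the first structure. Through C1 it holds a fused bicyclic pyrazolopyrimidine, whose rings bear a hydroxyl group and methyl groups. Pd6 carries biphenylyl di-tert-butylphosphine through P3. The arrow from O4 marks a hydroxyl oxygen giving both its electrons to the metal, and that same oxygen is bonded to B5. Now look at boron, which carries the negative charge. It sits in a ring with oxygen atoms and an ethylene bridge, and it holds a fluorophenyl group through C2. At the start C2 is bound to B5 and already reaches the fourth site on Pd6. The fluorophenyl group is the one that moves: C2 leaves B5 for Pd6. What happens here is an aryl transfer from boron to palladium (a transmetalation). In the product both charges are gone, B5 holds only oxygen atoms, and O4 still sits on the metal between boron and palladium.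

The drawing leaves the geometry open. How far has the moving carbon travelled at the top? At the top Pd6-C2 is 2.13 Å; it is 2.35 Å at the outset and 2.02 Å at the finish. C2-B5 moves from 1.64 Å at the outset to 1.99 Å at the top. What happens to the link between boron and the hydroxyl oxygen? At the top B5-O4 comes to 1.46 Å; it is 1.56 Å at the outset and 1.39 Å at the finish. Does the fused ring keep its place on the metal? Pd6-C1 stays at 1.98 Å throughout. How do the groups stand round palladium? At the top C2 stands opposite P3, and O4 opposite C1. The angle C1-Pd6-O4 moves from 167° at the outset to 164° at the top and to 165° at the finish. The angle C1-Pd6-C2 is 99° at the outset, 85° at the top and 80° at the finish. No further arrangement of the groups round palladium was computed.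

The opening question can now be answered, and the energies complete the picture. Energies are gas-phase electronic energy, counted from the starting minimum, except where stated. This step has a barrier of 9.9 kcal/mol in electronic energy, alongside a barrier of 8.9 kcal/mol in free energy at 298 K, low modes after Grimme. The path was traced from a single starting conformer. Counted from the start, the final form is 2.6 kcal/mol lower in electronic energy. In free energy at 298 K, end minus start is -4.6 kcal/mol. The product faces a return barrier of 12.5 kcal/mol in electronic energy. The potential imitates ωB97M-V/def2-TZVPD.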